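`O=C1CC[N+:9](=[CH2:6])[N-:4]1.COC[CH:8]=[CH2:5]>>COC[C@H:8]1[CH2:6][N:9]2CCC(=O)[N:4]2[CH2:5]1`

`O=C1CC[N+:9](=[CH2:6])[N-:4]1.C[CH:8]=[CH2:5]>>C[C@@H:8]1[CH2:6][N:9]2CCC(=O)[N:4]2[CH2:5]1`

As drawn, from left to right, either reaction is a 1,3-dipolar cycloaddition of an azomethine imine to an alkene.

Note to self: the azomethine imine is identical in the methoxymethyl member and the methyl member. It is a ring of five atoms: N4, N9, two methylene carbons and a carbonyl carbon, with N4 bonded to the carbonyl carbon. N9 carries the formal plus charge and a double bond to the exocyclic methylene carbon C6; N4 carries the formal minus charge. The alkene is built the same way in both: a terminal methylene C5, double-bonded to C8, which has one hydrogen and one substituent. Two bonds form in both reactions: C6-C8 and N4-C5. C6-N9 drops to a single bond, and so does C8-C5. The one changed group is that substituent, and it stands directly on C8, an atom of the new C6-C8 bond. In the methoxymethyl member it is a methylene carbon bonded to the oxygen of a methoxy unit; in the methyl member it is a plain methyl. The products are fused bicycles: the ring of the azomethine imine keeps its five atoms, and a new five-membered ring runs through N4, C5, C8, C6 and N9. The two rings share N4 and N9, and C8 is a drawn stereocentre carrying the methoxymethyl or the methyl group.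

No lower barrier is named where the two lie within 1.0 kcal/mol; the two barriers have the same kind of zero: the separated molecules; one set of geometries, from the gas phase, serves both media; the kind of energy and the level stay the same throughout: electronic energy, at B3LYP-D3(BJ)/def2-SVP.

For the methoxymethyl member the barrier in the gas phase is 4.3 kcal/mol, for the methyl member it is 7.9 kcal/mol: the methoxymethyl member has the lower barrier, by 3.6 kcal/mol.

The methoxymethyl member comes to a barrier of 9.9 kcal/mol in a conductor-like polarizable continuum model of acetonitrile, the methyl member to one of 12.0 kcal/mol: the two lie 2.1 kcal/mol apart, and the methoxymethyl member has the lower barrier.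

Between the gas phase and the conductor-like model of acetonitrile the two barriers move by +5.6 kcal/mol (the methoxymethyl member) and +4.1 kcal/mol (the methyl member): the gap (the methyl member's barrier less the methoxymethyl member's) goes from +3.6 kcal/mol to +2.1 kcal/mol and so moves by 1.5 kcal/mol.

Over 94 counted pairs, made of 113 reactions of this class, a gap moves by 0.8 kcal/mol in the median where a barrier moves by 4.1 kcal/mol (sizes alone), and by 1.5 kcal/mol or less in eight pairs of ten; of the 63 pairs with a called gap in the gas phase the order is the same in the conductor-like model of acetonitrile for 54, the other way round for none and too close to call for 9; the class's count takes in this pair too.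

If a further pair of this class is in question, carry the gap over from the gas phase to the conductor-like model of acetonitrile unchanged and allow 1.5 kcal/mol, which covers eight cases of ten; a single barrier is another matter: its median move, 4.1 kcal/mol, is at least twice the gap's, 0.8 kcal/mol; what is counted is what the change of medium does to a pair's gap, not the error of the continuum model.

This pair's gap moves by 1.5 kcal/mol, within the allowance of 1.5 kcal/mol; the order of the two holds, with the methoxymethyl member the lower in the gas phase as in the conductor-like model of acetonitrile.

How often such an estimate holds was counted on some computed cases of the class; for further cases it may hold less often.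

Each member's transition state is the endo one; the exo paths are not compared here.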